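`CO[C:7]1=[C:8](C)[CH2:2][S:1](=O)(=O)[CH2:3]1>>CO[C:7]([C:8](C)=[CH2:2])=[CH2:3].O=[S:1]=O`

`CCO[C:7]1=[C:8](C)[CH2:2][S:1](=O)(=O)[CH2:3]1>>CCO[C:7]([C:8](C)=[CH2:2])=[CH2:3].O=[S:1]=O`

One class holds both reactions shown: taken from left to right as drawn, either one is a cheletropic loss of sulfur dioxide from a 3-sulfolene to a diene.

Same in both reactions: one molecule on the left-hand side, two on the right-hand side, and the same labelled atoms carrying the bond changes. On the left stands a five-membered ring, running S1, C2, C8, C7, C3 and back to S1. S1 carries two oxygens, C8 carries a methyl group, and C7 and C8 share the ring double bond. On the right stand an open-chain diene, with the carbon chain C2, C8, C7, C3, and sulfur dioxide, which holds S1 and its two oxygens.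

Bond changes, once for both: C2-S1 breaks and C3-S1 breaks. C2-C8 rises to a double bond, C7-C3 rises to a double bond, and C8-C7 drops to a single bond.

The one changed group: the methoxy member has a methoxy group on C7, and the ethoxy member has an ethoxy group there. On each side of either reaction, the group's oxygen is bonded directly to C7, so the group sits on an atom whose bonds change. The group's carbons lie further off, attached through that oxygen.

The four reaction energies are electronic energies, computed for the gas phase; which member has the lower, that is the more negative, reaction energy is said only for differences above 1.0 kcal/mol; the same structures, those optimised at B3LYP-D3(BJ)/def2-SVP, are used at both levels; either member's reaction energy is a difference between the separate, relaxed molecules of the two sides: right-hand side less left-hand side.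

Taken at B3LYP-D3(BJ)/def2-SVP, the reaction energy is 5.0 kcal/mol in the methoxy member's case and 6.6 kcal/mol in the ethoxy member's: the methoxy member is lower in reaction energy by 1.6 kcal/mol.

The reaction energies at B3LYP-D3(BJ)/def2-TZVP are 10.8 kcal/mol (the methoxy member) and 11.1 kcal/mol (the ethoxy member); neither is named as the lower, since 0.3 kcal/mol is too close to call.

The difference, the ethoxy member's reaction energy less the methoxy member's, is itself a reaction energy: that of a formal exchange, the ethoxy member's reaction run forwards and the methoxy member's run backwards.

On going from B3LYP-D3(BJ)/def2-SVP to B3LYP-D3(BJ)/def2-TZVP the reaction energy of the methoxy member shifts by +5.8 kcal/mol, the one of the ethoxy member by +4.5 kcal/mol; with its sign, the difference is +1.6 kcal/mol before and +0.3 kcal/mol after the change, 1.3 kcal/mol apart.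

The count for this class covers 397 pairs built from 293 reactions: this change of level shifts a reaction energy by 4.3 kcal/mol and the difference within a pair by 0.5 kcal/mol, median sizes; in eight pairs out of ten the difference changes by at most 1.1 kcal/mol; a lower member can be named at B3LYP-D3(BJ)/def2-SVP in 300 pairs: at B3LYP-D3(BJ)/def2-TZVP the same member is lower in 274, the other in none, and the call is too close in 26; this pair is part of that count.

If the pair is a new one of this class, the difference at B3LYP-D3(BJ)/def2-SVP serves as the estimate at B3LYP-D3(BJ)/def2-TZVP, to within 1.1 kcal/mol eight times out of ten; the lower member stays the lower in 274 of 300 pairs that can be ranked; the 0.5 kcal/mol of a difference compares with 4.3 kcal/mol for a reaction energy on its own: at least double; agreement between the two settings is counted; the accuracy of either level is a separate matter.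

Held against that rule, this pair's difference changes by 1.3 kcal/mol, outside the rule's 1.1 kcal/mol; at B3LYP-D3(BJ)/def2-SVP the lower reaction energy belongs to the methoxy member; at B3LYP-D3(BJ)/def2-TZVP the call is too close.

How often such an estimate holds was counted on some computed cases of the class; for further cases it may hold less often.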